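Shown the step `FC(F)(F)/[CH:2]=[CH:4]/COC/[CH:7]=[CH:6]/[C:1](Cl)=[CH2:3]>>FC(F)(F)[C@@H:2]1[CH2:3][C:1](Cl)=[CH:6][C@H:7]2COC[C@H:4]21`, the forecaster thought first of what links the two reacting parts. The step drawn here, read from left to right, is an intramolecular Diels-Alder reaction. The drawing settles the cast. C3, C1, C6 and C7 make up the diene, with chlorine on C1. C2 and C4 make up the dienophile, with the trifluoromethyl group on C2. A chain of carbon, oxygen and carbon joins C4 to C7, and the two bonds that form are C3-C2 and C7-C4. The product as drawn holds a six-membered ring of carbons fused to a five-membered ring that contains the oxygen.

Three things have to be known: how high the pass is, how long the two new bonds are at its top, and where on the path that top lies. The forecaster reasoned that the trifluoromethyl group should lower the empty orbital of the dienophile and with it the barrier. It thought that the chlorine on C1 would act as a weak donor. The short tether was thought to carry a cost in entropy. The forecaster argued that the tether would also spare the translational entropy of a two-molecule encounter. The forecaster inferred one figure for the barrier from these points. The tether should hold C7 and C4 close, so the forecaster expected C7-C4 to be the shorter of the two bonds at the transition state. The forecaster judged that C3-C2 would stay longer at the carbon bearing the trifluoromethyl group, and that the electronic match would favour the tether bond. In the forecaster's view the transition state would be central on the path.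

What is there to test all this? The saddle point in the calculation has a cis ring fusion. Is it a true saddle point, and what moves in it? The optimised structure has a single imaginary frequency of 441i cm-1. Of the stretching of the two forming bonds in the imaginary mode, C3-C2 makes up 56%. Does the path pause anywhere on the way? Along the path the bonds change in one stage.

Now the distances, one bond at a time. The bond to the carbon bearing the trifluoromethyl group comes with a C3-C2 distance of 2.27 Å at the transition state. The forecast of 2.45 Å for C3-C2 came out 0.18 Å too long. The bond that closes the ring through the tether has a C7-C4 distance of 2.27 Å. The forecast of 2.15 Å for C7-C4 came out 0.12 Å too short, which counts as a hit. For scale, the path ends with a C3-C2 distance of 1.54 Å at the product end of the path and a C7-C4 distance of 1.56 Å.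

A distance says little to a sceptic until one asks how much bond exists there. The bond orders are of Wiberg's kind, in the IAO basis and the charges are IAO charges, at B3LYP-D3(BJ)/def2-SVP. The two new bonds stand as C3-C2 with a bond order of 0.35 at the transition state and C7-C4 with a bond order of 0.31. Beside them come C3-C1 with a bond order of 1.49, C6-C7 with a bond order of 1.50 and C2-C4 with a bond order of 1.50. Between the two diene double bonds lies C1-C6 with a bond order of 1.34.

Has charge shifted on the two ends of the new bond at the trifluoromethyl carbon? One end shows -0.29 e on C3 at the reactant end of the path and -0.26 e on C3 at the transition state. The other end shows -0.20 e on C2 at the reactant end of the path and -0.19 e on C2 at the transition state.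

How much of the journey do those bond orders represent? C3-C2 has covered 35% of the way to its product bond order. Likewise, C7-C4 has covered 32% of the way to its product bond order. At the transition state, C3-C2 and C7-C4 are about equally far along, and the structure has a synchronicity of 0.95 at the transition state. The two forming bonds have made 33% of their change in bond order on average at the transition state. Where on the path does that put the saddle point? The blind forecast that the transition state would be central does not hold: this is an early transition state.

That leaves the energies, and an energy means nothing until its terms are fixed: unless something else is named, an energy here is a free energy (harmonic, 1 M) at M06-2X/def2-TZVP on geometries from B3LYP-D3(BJ)/def2-SVP in the gas phase and a barrier is counted from the reactant at its lowest located minimum. Is the step downhill from end to end? The two ends are separated by a -30.4 kcal/mol reaction energy at M06-2X/def2-TZVP//B3LYP-D3(BJ)/def2-SVP in the gas phase, in free energy (harmonic, 1 M), between the reactant and the product, each at its lowest located minimum. And how high is the pass between them? The climb comes out as a barrier of 30.4 kcal/mol at M06-2X/def2-TZVP//B3LYP-D3(BJ)/def2-SVP in the gas phase, in free energy (harmonic, 1 M), above the reactant at its lowest located minimum. The blind forecast of 26.0 kcal/mol for the barrier in free energy (harmonic, 1 M) above the reactant at its lowest located minimum at M06-2X/def2-TZVP//B3LYP-D3(BJ)/def2-SVP in the gas phase came out 4.4 kcal/mol too low.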